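`O=S(=O)(c1ccc2ccccc2c1)[NH:1][C@@H:7]1[CH2:4][CH2:8][C@@H:3]([CH2:6]CO)[CH2:2][CH2:5]1`

A: A pair of fused aromatic rings forms a naphthalene, and one of its outer carbons, a single atom away from the fusion, carries a sulfonyl group with its two doubly bonded oxygens. N1 links that group to a cyclohexane ring.

B: Here it is: `O=S(=O)(c1ccc2ccccc2c1)[NH:1][C@@H:7]1[CH2:4][CH2:8][C@@H:3]([CH2:6]CO)[CH2:2][CH2:5]1`.

A: Behind energies and geometries stands OrbMol v2, a neural network potential.

B: The atoms in motion are C7-C5-C2-C3-C8-C4, the whole cyclohexane, and the bond C4-C7 closes the loop. The naphthalene and the sulfonyl group lie outside that set.

A: What kind of event is this?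

B: No bond forms or breaks: this is a cyclohexane ring passing out of its chair.

A: Then let us read the substituents. C7 holds N1, which keeps one hydrogen and leads to the sulfonyl group. Opposite it, across the ring, C3 holds C6, the first carbon of an arm that runs through a further methylene to a hydroxyl group. C7 and C3 each bear one hydrogen as well. C2, C5, C4 and C8 are plain methylene carbons.

B: The drawing marks the stereocentres at C7 and C3, yet it leaves the ring's shape open. How do the groups stand at the start?

A: N1 on C7 is equatorial and C6 on C3 is equatorial in the starting chair.

B: And where does the ring travel?

A: From the chair the ring passes to a twist-boat.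

B: How deep does the ring pucker along that path?

A: In the chair the total pucker of the ring is 0.57 Å, at the transition state 0.59 Å, in the twist-boat 0.79 Å.

B: The potential approximates ωB97M-V with def2-TZVPD.

A: What about the energies along this path?

B: Counting starts at the starting form, with gas-phase electronic energy.

A: The path begins with a climb of 11.8 kcal/mol to the saddle point.

B: One starting conformer lies behind the barrier.

A: Counted from the start, the final form is 6.2 kcal/mol higher.

B: The twist-boat then faces 5.6 kcal/mol for the reverse step.

A: The inverted chair lies beyond this step and was not calculated.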